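Picture yourself beside a forecaster who has only the drawn structures. The forecaster thought at once of a stored load of energy in the small ring of the reactant. It reasoned that a methyl group would slide from the ring carbon to the neighbouring nitrogen as the ring opens.

Before we go on with that reasoning, read the drawing yourself. The reactant is `[C:6]1([CH3:3])=[N:2][NH:1]1`, a ring of three atoms, C6, N2 and N1, with the methyl carbon C3 on C6. The product is `[C-:6]#[N+:2][NH:1][CH3:3]`, an open chain in which C3 sits on N1 and C6 is the terminal atom. What must change between the two pictures? C3-C6 breaks, N1-C6 breaks, and C3-N1 forms. The reacting atoms C3, C6 and N1 form a ring of three atoms at the saddle point.

Now back to the forecaster. It pictured the methyl carbon bridging its old and its new partner, and it expected the two distances to be roughly alike. The forecaster reasoned that both of these bonds would be about equally part-made, so the transition state should be central. On the barrier, the forecaster argued that a shift of an alkyl group should be costly, since the migrating carbon would have to bind two centres at once with poor overlap. It thought that the receiving nitrogen would offer no cationic pull, so that the drive should come from opening the ring and from the strong multiple bond of the product. Weighing the two, the forecaster expected a barrier that would stay clear of the extreme.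

What does the saddle point look like in the calculation? It shows lengths of 1.90 Å for C3-C6 and 1.82 Å for N1-C6 and 2.06 Å for C3-N1 at the transition state. You can set the ring bond beside the new one: N1-C6 at the transition state, 1.82 Å, is shorter than C3-N1, 2.06 Å. To ask how far each bond has changed you need a convention, and here it is: bond orders are Wiberg bond orders in the IAO basis and charges are IAO charges, at B3LYP-D3(BJ)/def2-SVP on the data set's geometries. On the departing methyl bond, C3-C6 has made 49% of its change in bond order at the transition state. On the other two, N1-C6 has made 41% of its change in bond order, and C3-N1 has made 37% of its change in bond order. For these two the calculation adds that N1-C6 and C3-N1 are about equally far along at the transition state. Averaged over all three, the three forming and breaking bonds have made 42% of their change in bond order on average at the transition state. And the fourth bond, the one that stays in the chain? The calculation gives C6-N2 with a bond order of 2.00.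

How high is the saddle point? A word on the convention for the energies: unless something else is named, an energy here is an electronic energy at B3LYP-D3/TZVP in the gas phase, and a barrier is counted from the reactant as the data set optimised it on its own. The RGD1 data set reports no path followed from this saddle point at a DFT level; it assigned the saddle point to this reaction with a trained classifier; the energies, at B3LYP-D3/TZVP, are the set's own, and the bond orders and charges are ours, at B3LYP-D3(BJ)/def2-SVP on the set's geometries. The data set lists this step in the opposite direction: the side told here as the reactant is the one that it lists as the product, and the barrier told here is counted from the data set's own energies of the saddle point and of that side. With that said, the calculation gives a 78.5 kcal/mol barrier in electronic energy at B3LYP-D3/TZVP in the gas phase (above the reactant as the data set optimised it on its own). Between the two sides it gives a reaction energy in electronic energy at B3LYP-D3/TZVP in the gas phase (between the molecules of the two sides, each as the data set optimised it on its own) that comes to -7.8 kcal/mol. For the way back it gives a reverse barrier in electronic energy at B3LYP-D3/TZVP in the gas phase (above the product as the data set optimised it on its own) that comes to 86.4 kcal/mol.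

Now take the items one at a time. On the breaking methyl bond: the blind forecast of 2.05 Å for C3-C6 at the transition state came out 0.15 Å too long, which counts as a hit. On the forming one: the forecast of 1.95 Å for C3-N1 came out 0.11 Å too short, which counts as a hit. On the position of the saddle point: the blind forecast that the transition state would be central holds: the transition state is central. On the barrier: the blind forecast of 38.0 kcal/mol for the barrier in electronic energy at B3LYP-D3/TZVP in the gas phase (above the reactant as the data set optimised it on its own) came out 40.5 kcal/mol too low.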